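How do I read the step `C[C:1](O)([CH3:2])[C:8](C)(C)[CH:3]=O>>C[C:1](O)=[C:8](C)C.O=[CH:3][CH3:2]`, and what do I allow for its barrier from one kind of calculation to another?

Let us start with the bonds that have to be made and broken: C2-C3 forms, C1-C2 breaks and C8-C3 breaks, while C1-C8 rises to a double bond. That is one bond formed and two broken. A class means here the same pattern of bonds that form, break or change their order, between the same elements; its members are steps of two public data sets, computed anew.

Now look at what carries those bonds. The reactant `C[C:1]([CH3:2])(O)[C:8](C)(C)[CH:3]=O` is a hydroxy aldehyde, and its carbon skeleton is a short, heavily branched chain. C1 bears the hydroxyl group, the methyl group C2, a second methyl group and C8. C8 bears two methyl groups of its own, C1 and the aldehyde carbon C3. C3 bears its oxygen and its hydrogen. In the drawn chain, C2 and C3 are linked through C1 and C8, with three bonds between them.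

The methyl group C2 therefore leaves C1 and ends up on C3, and C3 leaves C8. At the saddle point the reacting atoms C1, C2, C3 and C8 form a ring of four atoms. The hydroxyl group stays on C1, the aldehyde oxygen and hydrogen stay on C3, and no hydrogen changes place anywhere in the step.

Two molecules come out of the one. The enol `C[C:8](C)=[C:1](C)O` has the new double bond between C1 and C8, with the hydroxyl group and a methyl group on C1 and two methyl groups on C8. Acetaldehyde `[CH3:2][CH:3]=O` has the new C2-C3 bond, so C3 now bears the methyl group C2.

Geometries from B3LYP-D3(BJ)/def2-SVP; on them electronic energies in the gas phase, barriers from the minimum at the reactant end of the path. 68.6 kcal/mol at B3LYP/def2-SVP, 68.5 kcal/mol at B3LYP-D3(BJ)/def2-SVP: this step's barrier moves by -0.1 kcal/mol between the two. Of its class 413 steps are computed alike: for them that move has a median of -0.5 kcal/mol, and eight of ten lie between -1.3 kcal/mol and +0.1 kcal/mol: this step lies inside that span. The class's median move, -0.5 kcal/mol, is small: what counts on a next step of this class computed alike is the allowance: the barrier at B3LYP/def2-SVP with the median added came within 0.8 kcal/mol of the barrier at B3LYP-D3(BJ)/def2-SVP in eight of ten or more of these steps. This step's own sum, 68.1 kcal/mol, misses its barrier at B3LYP-D3(BJ)/def2-SVP by 0.4 kcal/mol: within the allowance; with nothing added the two barriers lie 0.1 kcal/mol apart; this step is one of the 413 steps counted.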